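`C1CC([S@:6]([S:7][CH3:9])=[O:5])C1`

H9-O5 is the bond that forms, and H9-C9 and S7-S6 are the bonds that break, in `C1CC([S@:6]([S:7][CH3:9])=[O:5])C1>>[CH2:9]=[S:7].C1CC([S:6][OH:5])C1`. As drawn, from left to right, this step is a syn elimination of a thiosulfinate over five centres, giving a thiocarbonyl compound and a sulfenic acid. In the reactant, S6 is a stereocentre bonded to O5, to S7 and to one carbon of a ring of four carbons. S7 carries the methyl group, whose carbon is C9 and one of whose three hydrogens is H9. H9 passes from C9 to O5. C9-S7 rises to a double bond, and S6-O5 drops to a single bond. One product is thioformaldehyde, made of C9, S7 and the two hydrogens left on C9. The other is the cyclobutyl sulfenic acid, where S6 is divalent, bonded to the ring carbon and to O5, and O5 carries the former H9. The structures are the gas-phase ones throughout, and a solvent model is laid on them in single-point calculations; one level serves throughout, B3LYP-D3(BJ)/def2-SVP, and the energies are electronic; the zero of every barrier is the reactant at its lowest located minimum. For this step a barrier of 17.7 kcal/mol in the gas phase stands beside one of 18.8 kcal/mol in a conductor-like polarizable continuum model of acetonitrile: a change of +1.1 kcal/mol. Looking at all 89 counted steps of this class, this change of medium moves the barrier by +0.9 kcal/mol in the median; +0.1 kcal/mol to +1.5 kcal/mol covers eight of ten steps; this step, itself counted, lies within that span. Where a further step of this class comes in, add 0.9 kcal/mol to the value in the gas phase, and the result estimates that step's barrier in the conductor-like model of acetonitrile, plus or minus 0.8 kcal/mol, the span's greatest distance from the median; the margin takes up the spread of the shift: how near a continuum model comes to a real solvent is another matter; at 0.8 kcal/mol the margin is over half of the median's 0.9 kcal/mol: the rule says which way the barrier shifts rather than how far. Carried out on this step, the rule gives 17.7 kcal/mol plus 0.9 kcal/mol, that is 18.6 kcal/mol; the barrier computed in the conductor-like model of acetonitrile is 18.8 kcal/mol; the two lie 0.2 kcal/mol apart, inside the margin; with nothing added the gap would be 1.1 kcal/mol. A basis as small as def2-SVP describes oxidised sulfur poorly. With the geometries unchanged, a better level, ωB97M-V/def2-TZVP, gives this step a gas-phase barrier of 28.0 kcal/mol.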